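Ethoxycarbonyl member: `CCOC(=O)/[CH:2]=[CH:3]/[O:8][CH2:6][C:4]#[CH:9]>>CCOC(=O)[C@H:2]([CH:9]=[C:4]=[CH2:6])[CH:3]=[O:8]`. Ethyl member: `CC/[CH:2]=[CH:3]/[O:8][CH2:6][C:4]#[CH:9]>>CC[C@H:2]([CH:9]=[C:4]=[CH2:6])[CH:3]=[O:8]`.

As drawn, from left to right, either reaction is a propargyl Claisen-type [3,3]-sigmatropic rearrangement to an allene.

Same in both: a six-atom chain running from C2 through C3, O8, C6 and C4 to C9. C2 and C3 share a double bond, C3 carries O8 as an ether oxygen, O8 links to the methylene carbon C6, and C6 holds the alkyne C4 and C9, with C9 the terminal carbon. Each starting molecule is a propargyl ether of an enol, with the varied group and O8 trans across C2-C3 as drawn. At the transition state these atoms form a ring of six atoms. One bond forms, C2-C9, and one breaks, O8-C6. As drawn, C2-C3 drops to a single bond, C3-O8 rises to a double bond, C6-C4 rises to a double bond, and the C4-C9 triple bond ends up a double bond.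

The one change is the group on C2, an atom that gains a bond. In the ethoxycarbonyl member it is an ester group, attached through its carbonyl carbon; in the ethyl member it is an ethyl group, attached through its methylene carbon. Each product has C3 as an aldehyde carbon with O8 as its oxygen, C9, C4 and C6 as the allene, and C2 as a stereocentre carrying hydrogen, the aldehyde, the allene and the varied group.

For either member a barrier is the height above the reactant at its lowest located minimum; all barriers here are electronic energies from one level, B3LYP-D3(BJ)/def2-SVP; one set of geometries, from the gas phase, serves both media; gaps of 1.0 kcal/mol or less are left uncalled.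

In the gas phase, the ethoxycarbonyl member has a barrier of 30.2 kcal/mol and the ethyl member one of 26.8 kcal/mol; between the two lies a gap of 3.4 kcal/mol, the ethyl member being the lower.

In a conductor-like polarizable continuum model of toluene the calculation gives 30.4 kcal/mol for the ethoxycarbonyl member and 26.9 kcal/mol for the ethyl member: the ethyl member has the lower one, by 3.5 kcal/mol.

From the gas phase to the conductor-like model of toluene the ethoxycarbonyl member's barrier moves by +0.2 kcal/mol and the ethyl member's by +0.1 kcal/mol; taken as the ethyl member's barrier less the ethoxycarbonyl member's, the gap is -3.4 kcal/mol in the gas phase and -3.5 kcal/mol in the conductor-like model of toluene, a move of 0.1 kcal/mol.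

For the 79 pairs counted in this class, which 54 reactions make up, the same change of medium moves a barrier by 0.3 kcal/mol in the median and a pair's gap by 0.2 kcal/mol, sizes without sign; eight of ten gaps move by 0.3 kcal/mol or less; counted over the 64 pairs whose gap is called in the gas phase: the same order in the conductor-like model of toluene in 64, the other order in none, too close to call in none; this pair is one of those counted.

If a further pair of this class is in question, the gap in the gas phase carries over to the conductor-like model of toluene as it is, within 0.3 kcal/mol in eight cases of ten; a barrier by itself moves by 0.3 kcal/mol in the median, more than a gap (0.2 kcal/mol) but less than twice as far; how true the continuum model is lies outside these numbers.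

The gap of this pair moves by 0.1 kcal/mol, which lies within the 0.3 kcal/mol of eight in ten; the order of the two holds, with the ethyl member the lower in the gas phase as in the conductor-like model of toluene.

How often such an estimate holds was counted on some computed cases of the class; for further cases it may hold less often.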